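`Cl[C:6]([CH:1]=[C:4]=[O:10])=[O:7].C[Si](C)(C)[C:3]#[CH:9]>>C[Si](C)(C)[c:3]1[c:4](=[O:10])[cH:1][c:6](Cl)[o:7][cH:9]1`

`FC(F)(F)[C:6]([CH:1]=[C:4]=[O:10])=[O:7].C[Si](C)(C)[C:3]#[CH:9]>>C[Si](C)(C)[c:3]1[c:4](=[O:10])[cH:1][c:6](C(F)(F)F)[o:7][cH:9]1`

The pair shown is made of two reactions of a single class: from left to right as drawn, a [4+2] cycloaddition of an alpha-oxoketene with an alkyne to a 4H-pyran-4-one each time.

Both the chloro member and the trifluoromethyl member start from the same alkyne, which carries a trimethylsilyl group on C3 and a hydrogen on C9. Both also share the labelled chain of the alpha-oxoketene: C6 is doubly bonded to O7 and singly bonded to C1, C1 is doubly bonded to C4, and C4 is doubly bonded to O10. Each left-hand side consists of two separate molecules. Each right-hand side is one molecule, a six-membered ring with one oxygen atom in it. Read around the ring, the atoms run O7, C9, C3, C4, C1, C6, and O10 stands outside it as the carbonyl oxygen on C4.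

The right-hand side of each member has two bonds that its left-hand side lacks: O7-C9 forms, joining the alpha-oxoketene's oxygen to the hydrogen-bearing alkyne carbon, and C4-C3 forms, joining the ketene carbon to the silyl-bearing alkyne carbon. No link between two atoms is gone outright. Among the bonds already present, O7-C6 drops to a single bond, C6-C1 rises to a double bond, C1-C4 drops to a single bond, and C9-C3 drops from a triple to a double bond.

The one group changed is the substituent on C6: a chlorine atom in the chloro member, a trifluoromethyl group in the trifluoromethyl member. On the left-hand side it sits on the carbonyl carbon C6, an atom whose bonds to O7 and C1 both change, and O7, an end of the new bond O7-C9, is the neighbouring atom. On the right-hand side it sits on the same atom, now a ring carbon between O7 and C1, and C4 lies two bonds away through C1.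

The structures of reactants and products were optimised once, at B3LYP-D3(BJ)/def2-SVP, and both levels use them; a reaction energy is, for both members, the difference between the separate, relaxed molecules of the two sides, left-hand side subtracted from right-hand side; the four reaction energies are electronic energies, computed for the gas phase; lower means more negative or less positive, and a lower member is named only where the two differ by more than 1.0 kcal/mol.

Taken at M06-2X/def2-TZVP, the reaction energy is -43.1 kcal/mol in the chloro member's case and -53.0 kcal/mol in the trifluoromethyl member's: a difference of 9.9 kcal/mol, and the trifluoromethyl member lies lower.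

The chloro member's reaction energy at ωB97M-V/def2-TZVP amounts to -42.2 kcal/mol, the trifluoromethyl member's to -52.4 kcal/mol, so that the trifluoromethyl member lies 10.2 kcal/mol lower.

On paper, the trifluoromethyl member's reaction forwards and the chloro member's backwards add up to an exchange, whose energy is the trifluoromethyl member's reaction energy less the chloro member's.

Putting ωB97M-V/def2-TZVP in place of M06-2X/def2-TZVP shifts the chloro member's reaction energy by +0.9 kcal/mol and the trifluoromethyl member's by +0.6 kcal/mol; the difference between the two changes by 0.3 kcal/mol, from -9.9 kcal/mol to -10.2 kcal/mol.

For this class the count runs over 333 pairs, which draw on 229 reactions: by size, reaction energies shift by 0.5 kcal/mol in the median and differences change by 0.3 kcal/mol; eight in ten differences change by no more than 0.6 kcal/mol; ranking is possible at M06-2X/def2-TZVP for 214 pairs: at ωB97M-V/def2-TZVP the ranking comes out the same in 202, opposite in none, too close to call in 12; this pair is part of that count.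

If a further pair from the class is to be judged, no correction is applied: the difference at M06-2X/def2-TZVP is taken over at ωB97M-V/def2-TZVP, and eight times out of ten that misses by 0.6 kcal/mol or less; the ranking is kept in 202 of 214 ranked pairs; the 0.3 kcal/mol of a difference compares with 0.5 kcal/mol for a reaction energy on its own: larger, though not double; the 0.6 kcal/mol reflects how the differences scatter, not how accurate either level is.

Carried over unchanged, this pair's difference would be off by 0.3 kcal/mol, within the 0.6 kcal/mol allowed; and the trifluoromethyl member keeps the lower reaction energy from M06-2X/def2-TZVP to ωB97M-V/def2-TZVP.

How often such an estimate holds was counted on some computed cases of the class; for further cases it may hold less often.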